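Shown `C[CH:9]=[N+:7]=[N-:1].C[C:4]#[C:8]C=O>>C[C@@H:9]1[N:7]=[N:1][C:4](C)=[C:8]1C=O`, the forecaster reasoned that the diazo carbon C9 should be the nucleophilic end of the dipole and that the terminal nitrogen N1 should be its electrophilic end. As drawn, from left to right, this step is a 1,3-dipolar cycloaddition of a diazo compound to an alkyne. Partner A is `C[CH:9]=[N+:7]=[N-:1]`, which bears N1, N7 and C9, and partner B is `C[C:4]#[C:8]C=O`, which bears C4 and C8. In partner A, C9 carries a methyl group and a double bond to N7, and N7 is joined to the terminal N1. In partner B, the triple bond C8-C4 links a carbon that bears the aldehyde group to a carbon that bears a methyl group. The product is a ring of five atoms, C9, N7, N1, C4 and C8, in which C9 bears a hydrogen and its methyl group. The ring closes through the new bonds C9-C8 and N1-C4. In the product a single bond joins C9 to N7, and a double bond joins C8 to C4. As drawn, N7 and N1 share a double bond on both sides of the arrow.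

The forecaster argued that the aldehyde group should make C8 the electron-poor carbon and that C9 should attack there, but the premise is mistaken, since the aldehyde makes the far carbon, C4, the electrophilic one. From that premise the forecaster reasoned that C9-C8 would be the more advanced bond at the transition state because that bond would join the nucleophilic end to the supposed electrophilic end. The methyl group on C4 should make that carbon less electrophilic, and that effect should delay N1-C4 further. The forecaster expected both forming bonds to be long at the transition state, with C9-C8 the shorter of the two. The forecaster concluded that a strong electronic bias should keep the two lengths clearly apart. The aldehyde conjugated to the alkyne should lower the barrier relative to an unactivated alkyne. The forecaster reasoned that the estimate should go up slightly, since this dipole would carry only an alkyl group and would be no highly stabilized one, but that runs the trend backwards, as unstabilized diazo compounds are more reactive than stabilized ones toward electron-poor alkynes. Because the step forms two sigma bonds and a ring from a pi bond and a dipole, the forecaster expected a strongly exothermic reaction. The transition state should then lie early, and both forming bonds should still be distant from their final lengths.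

The energies come next. Unless the sentence names something else, read every energy as electronic energy at ωB97M-V/def2-TZVP on geometries from B3LYP-D3(BJ)/def2-SVP in the gas phase and every barrier as measured from the separated molecules. The path has a single stage. For the whole step the calculation places a reaction energy of -62.4 kcal/mol at ωB97M-V/def2-TZVP//B3LYP-D3(BJ)/def2-SVP in the gas phase, in electronic energy, between the separate, relaxed molecules of the two sides. The climb to the saddle point comes out as a 9.6 kcal/mol barrier at ωB97M-V/def2-TZVP//B3LYP-D3(BJ)/def2-SVP in the gas phase, in electronic energy, above the separated molecules. The blind forecast of 11.0 kcal/mol for the barrier in electronic energy above the separated molecules at ωB97M-V/def2-TZVP//B3LYP-D3(BJ)/def2-SVP in the gas phase came out 1.4 kcal/mol too high, which counts as a hit.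

The geometry of that saddle point is the next question. The optimised structure has C9-C8 at 2.23 Å at the transition state. The forecast of 2.25 Å for C9-C8 came out 0.02 Å too long, which counts as a hit. The other new contact shows N1-C4 at 2.42 Å. The forecast of 2.55 Å for N1-C4 came out 0.13 Å too long, which counts as a hit. The path ends with C9-C8 at 1.50 Å at the product end of the path and N1-C4 at 1.44 Å.

Among the frontier orbitals, partner A has the HOMO of partner A at -5.7 eV at B3LYP-D3(BJ)/def2-SVP and partner B has the LUMO of partner B at -1.8 eV at B3LYP-D3(BJ)/def2-SVP. The gap from the HOMO of partner B to the LUMO of partner A at B3LYP-D3(BJ)/def2-SVP, 6.1 eV, is larger than the gap from the HOMO of partner A to the LUMO of partner B at B3LYP-D3(BJ)/def2-SVP, 3.9 eV. Charges are IAO charges and bond orders are Wiberg bond orders in the IAO basis, at B3LYP-D3(BJ)/def2-SVP. Between the two partners, partner A has given up 0.15 e of charge at the transition state, and partner B has taken up 0.15 e of charge at the transition state. Within the reacting frame the saddle point has a C9-N7 bond order of 1.32 at the transition state, a C8-C4 bond order of 2.40 and an N7-N1 bond order of 2.30. For the two new bonds, the bond order of C9-C8 at the transition state, 0.28, is larger than that of N1-C4, 0.21. C9-C8 stands at 28% of its change in bond order at the transition state, and N1-C4 stands at 20% of its change in bond order. The two forming bonds have made 24% of their change in bond order on average, with a synchronicity of 0.82 at the transition state. As for the position of the saddle point along the path, the blind forecast that the transition state would be early holds: this is an early transition state.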